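The bonds to be made and broken carry their atom labels in `CC(C)(C)[CH:2]=[N+:1]=[N-:7].FC(F)(F)[C:4]#[CH:5]>>CC(C)(C)[C@@H:2]1[N:1]=[N:7][CH:5]=[C:4]1C(F)(F)F`. As drawn, from left to right, this step is a 1,3-dipolar cycloaddition of a diazo compound to an alkyne.

What are the molecules on the left? `CC(C)(C)[CH:2]=[N+:1]=[N-:7]` is the diazo compound: C2 bears one hydrogen and a tert-butyl group and is double-bonded to N1. N1, with a formal positive charge, is double-bonded to N7, with a formal negative charge. `[CH:5]#[C:4]C(F)(F)F` is the alkyne, with a triple bond C4-C5; C4 bears a trifluoromethyl group and C5 bears one hydrogen.

What stands on the right? `CC(C)(C)[C@@H:2]1[N:1]=[N:7][CH:5]=[C:4]1C(F)(F)F` is one molecule with a ring of five atoms, running C2, N1, N7, C5, C4 and back to C2.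

Which bonds are new? Two bonds form: C2-C4 joins the substituted carbon of the diazo compound to the alkyne carbon with the trifluoromethyl group, and N7-C5 joins the end nitrogen to the alkyne carbon with the hydrogen.

Which bonds are gone? C2-N1 drops to a single bond, and C4-C5, triple on the left, is a double bond on the right.

What does the drawing show at the reacting atoms of the product? C2 has four single bonds, to its hydrogen, the tert-butyl group, N1 and C4, and is drawn with a defined configuration. N1 and N7 carry no formal charge.

A reaction energy is the difference between the separate, relaxed molecules of the two sides; all energies are electronic energies in the gas phase; both levels are run on one set of geometries, from B3LYP-D3(BJ)/def2-SVP.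

From M06-2X/def2-TZVP to ωB97M-V/def2-TZVP this step's reaction energy goes from -59.3 kcal/mol to -63.7 kcal/mol: the reaction energy shifts by -4.4 kcal/mol.

Within the class, over 479 counted steps, the shift has its median at -5.3 kcal/mol; -6.2 kcal/mol to -4.4 kcal/mol holds eight of ten; this step is among those counted and lies at the upper end of that span.

For a further step in this class, take 5.3 kcal/mol off its reaction energy at M06-2X/def2-TZVP to estimate the one at ωB97M-V/def2-TZVP, allowing 0.9 kcal/mol, as far as that span reaches from the median; the margin is on the shift between the two levels alone, not on how accurate either level is.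

Worked on this step, -59.3 kcal/mol less 5.3 kcal/mol makes -64.6 kcal/mol; the value computed at ωB97M-V/def2-TZVP is -63.7 kcal/mol; the difference, 0.9 kcal/mol, is inside the margin.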